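`CC(C)(C)[C@@H:3]1[CH:10]=[CH:5][CH2:11][CH:8]=[CH:4]1`

Group check on the drawn reactant, for later me: a tert-butyl group sits on C3, and H3 is the one hydrogen on that carbon. Beyond those two, C3 has only its ring neighbours, C10 and C4. Each of those neighbours carries one hydrogen: C10 is double-bonded to C5, and C4 is double-bonded to C8. C5 and C8 both connect to C11, a methylene carbon that carries H11 and one other hydrogen and has no substituent of any other kind. The whole step as drawn: `CC(C)(C)[C@@H:3]1[CH:10]=[CH:5][CH2:11][CH:8]=[CH:4]1>>CC(C)(C)[c:3]1[cH:10][cH:5][cH:11][cH:8][cH:4]1.[H][H]`. As drawn, from left to right, this step is a loss of dihydrogen from a cyclohexa-1,4-diene to an arene.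

The reactant is a six-membered carbon ring with two double bonds. Its two saturated ring carbons are C3 and C11, with two ring atoms between them on either path. Hydrogen is lost from those two carbons alone: the H3-C3 bond breaks and the C11-H11 bond breaks. The two hydrogens are joined by one new bond, H3-H11, which forms as dihydrogen. The tert-butyl group stays on C3 on both sides of the arrow, and the other hydrogen stays on C11. The remaining changes are all in the ring. C3-C10, C3-C4, C5-C11 and C11-C8 are single bonds in the reactant and gain double-bond character. C10-C5 and C8-C4 are double bonds in the reactant and give up double-bond character. The product is tert-butylbenzene, with a new arene ring: C3 now bears the tert-butyl group and no hydrogen, and C11 bears one hydrogen.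

In this class one molecule passes through the saddle point; level, geometries and harmonic frequencies: B3LYP-D3(BJ)/def2-SVP, gas phase; both barriers count from the reactant at its lowest located minimum. The energy that vibrations keep at absolute zero, the zero-point energy, differs between starting point and saddle point: that difference is added. The barrier goes from 45.2 kcal/mol in electronic energy to 40.3 kcal/mol with zero-point energy: by -4.9 kcal/mol. 74 reactions counted for the class: a median correction of -4.6 kcal/mol, four in five between -5.0 kcal/mol and -4.4 kcal/mol. Taking 4.6 kcal/mol off the electronic barrier of each of these reactions gave the one with zero-point energy to within 0.4 kcal/mol in at least four cases in five: the margin to keep. Here: 40.6 kcal/mol with the median correction, 40.3 kcal/mol by the calculation: 0.3 kcal/mol apart, inside the margin.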